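Which bonds change in this step, and how high is its barrier?

Start with the ring: at the saddle point the reacting atoms form a ring of six atoms, and the reaction as drawn is `CC(C[CH2:8][CH2:3][NH2:1])=[C:2]=[NH:9]>>CC1=[C:2]([NH2:9])[CH2:8]C1.[NH:1]=[CH2:3]`.

A carbon-carbon bond forms, a hydrogen-nitrogen bond forms, a carbon-carbon bond breaks, a hydrogen-nitrogen bond breaks, a carbon-nitrogen single bond becomes a double bond and a carbon-nitrogen double bond becomes a single bond: this pattern the step shares with the other members of its class, steps that start from one molecule, all from two public data sets, all recomputed at one level.

Of a structure only the changing bonds, and which of them have an atom in common, decide on membership; 10 non-hydrogen atoms is the largest member's size.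

The reactant is a single open-chain molecule with a ketenimine at one end and an amino group at the other. In the ketenimine, C2 is doubly bonded to N9, which carries one hydrogen, and doubly bonded on its other side to a carbon bearing a methyl group. That carbon also bears a chain of three methylene groups. C8 is the middle one and C3 the terminal one, each with two hydrogens, and C3 carries the amino group of N1. H1 is one of the two hydrogens on N1. The reacting atoms of the ring at the saddle point are C2, C8, C3, N1, H1 and N9.

C3-C8 breaks and C8-C2 forms. N1-H1 breaks and N9-H1 forms. C3-N1 rises to a double bond, and N9-C2 drops to a single bond.

One product holds a new four-membered carbon ring, in which C2 bears an amino group made of N9, H1 and the hydrogen N9 already carried. The other product is methanimine, with two hydrogens on C3 and one on N1.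

Both barriers count from the minimum at the reactant end of the path, at B3LYP-D3(BJ)/def2-SVP, with geometries and harmonic frequencies of that level, as an ideal gas at 298.15 K and 1 atm; in this class one molecule passes through the saddle point.

To the electronic barrier are added the changes in zero-point energy and thermal enthalpy and the entropy term, which is minus the temperature times the change in entropy.

The electronic barrier of this step, 74.1 kcal/mol, becomes 70.3 kcal/mol in free energy: the correction amounts to -3.8 kcal/mol.

39 steps counted for the class: a median correction of -3.1 kcal/mol, four in five between -4.5 kcal/mol and -2.0 kcal/mol; this step's correction lies inside that range.

The rule to carry over: electronic barrier less 3.1 kcal/mol gives the barrier in free energy, within 1.4 kcal/mol for at least four in five counted steps.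

74.1 kcal/mol less 3.1 kcal/mol leaves 71.0 kcal/mol; computed: 70.3 kcal/mol; the gap, 0.7 kcal/mol, lies inside the margin. This step's electronic barrier is better taken from ωB97M-V/def2-TZVP, which on the same geometries gives 82.8 kcal/mol.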